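Start at the branched pentyl end of `Cl[c:8]1cc(c[cH:4][c:7]1-[c:2]1[n:5]c(c(NC(CC)CC)n[c:6]1[O:1]C)C)Cl`, case A. That group hangs on an amine nitrogen, and the nitrogen sits on a pyrazine ring. Walk round the ring one way and you pass a ring nitrogen and a carbon with a methoxy group before reaching C2. Walk the other way and you pass a carbon with a methyl group. From C2 a single bond, C2-C7, leads to a benzene ring with a pair of chlorines, one of them opposite C7.

Now start at the nitro end of `[c:11]1(ccc[cH:12][c:9]1-[n:13]1[c:16](/[CH:10]=C/c2oc([N+]([O-])=O)cc2)nc2ccsc2[c:15]1=O)Cl`, case B. The nitro group sits on a furan ring, and the furan carries an alkene at its other carbon beside the ring oxygen. That alkene ends at C10, which is bonded to C16 of a pyrimidinone ring, with a thiophene ring fused on the far side. C16 is bonded to N13, the ring nitrogen that holds the moving bond, N13-C9, and beyond it lies a benzene ring with a single chlorine. OrbMol v2 (a neural network potential) yielded the coordinates and energies.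

The two axes share a good deal: each runs from a ring atom to a benzene ring with a chlorine on one flanking carbon and a hydrogen on the other. They part at the heterocycle end, where C2 is a carbon in a pyrazine and N13 is a nitrogen in a pyrimidinone. In each the step is the passage of two joined aromatic rings through one plane.

Take case A first, and keep the drawing beside you. Of the four atoms beside the axis of case A, C6 bears a methoxy group, N5 is bare, C8 bears a chlorine and C4 bears a hydrogen. Going through the plane brings C6 of case A past C4 and N5 past C8. The angle between the two ring planes of case A goes from about 60° at the outset to 0° at the top and to about 60° at the finish. Where C6 of case A passes C4, the nearest approach is O1···H4 at 2.00 Å. Gas-phase electronic energy is meant, measured from the starting form. The turn crosses a barrier of 7.2 kcal/mol for case A. Each barrier comes from one starting conformer only. The end minus the start of case A comes to 0.1 kcal/mol, and the two count as level. The potential was fitted to ωB97M-V/def2-TZVPD.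

Now the other axis, with the same walk through the turn. Around N13-C9 of case B, C11 bears a chlorine, C12 bears a hydrogen, C16 bears an alkene or imine carbon and C15 bears a carbonyl oxygen. At the top C16 of case B faces C12 and C15 faces C11. The twist about N13-C9 of case B is about 70° at the outset, 7° at the top and about 75° at the finish. At the top, where C16 of case B meets C12, C10···H12 is down to 2.35 Å. This turn costs a barrier of 29.6 kcal/mol for case B. Each molecule has a single computed transition state here, and more may exist. End minus start of case B is 0.2 kcal/mol, too little to call one the lower. Case A passes over a barrier 22.4 kcal/mol lower than that of case B. Case A carries a pentylamino group and a methyl group on its pyrazine, and case B carries a nitrofuran arm and a fused thiophene. These molecules differ in more than the groups next to the axis.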